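The job is `CC(C)[C:9](=[O:5])[CH2:3][Si:7](C)(C)C>>CC(C)[C:9]([O:5][Si:7](C)(C)C)=[CH2:3]`: Si7-O5 has to form and Si7-C3 has to break. That is one bond made and one bond lost at silicon, and the silicon carries its three methyl groups along the whole way.

Start with the left side. It is a ketone: C9 is the carbonyl carbon, double-bonded to O5, with an isopropyl group on one side and the methylene carbon C3 on the other. C3 holds the trimethylsilyl group through Si7. The atoms run in a chain, Si7, C3, C9, O5, with silicon at one end and oxygen at the other.

Now the right side. The same atoms are joined differently: O5 sits between C9 and Si7, and C3 is a terminal methylene carbon. This is a silyl enol ether, an isomer of the ketone. C3-C9 rises to a double bond, and C9-O5 drops to a single bond.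

Counting neighbours atom by atom keeps the bookkeeping honest. C9 has three neighbours on both sides. O5 goes from one neighbour to two, and C3 goes from four neighbours to three while keeping its two hydrogens. Si7 has four neighbours on both sides. The isopropyl group and the methyl groups on silicon keep all their bonds. Neither side carries a formal charge, and no acid, base or other reagent is drawn in the equation: one molecule goes in and one molecule comes out.

So how high is the pass for silicon getting from C3 to O5 on its own?

No structure was relaxed in a solvent: each number there rests on single points at the gas-phase geometries and is set against the gas phase; energies are electronic, at B3LYP-D3(BJ)/def2-SVP, the barrier counted from the minimum at the reactant end of the path; 0.5 kcal/mol or less counts as about the same. The calculation gives this step a barrier of 33.3 kcal/mol in the gas phase. The two ends of this step are the ketone and the silyl enol ether as drawn. For acetonitrile, the conductor-like model raises the barrier by 1.6 kcal/mol; SMD raises it by 1.4 kcal/mol. For toluene, the conductor-like model raises the barrier by 0.8 kcal/mol; SMD raises it by 0.8 kcal/mol. In the conductor-like model the barrier comes out 0.8 kcal/mol higher in acetonitrile than in toluene. By charge is meant the IAO charge. The labelled atoms are the carbonyl carbon C9, its oxygen O5, the methylene carbon C3 and the silicon Si7, and the bonds changing at them are Si7-O5, Si7-C3, C3-C9 and C9-O5. Signs aside, the labelled atoms bear about as much charge at the transition state as at the reactant end of the path. Take 100 steps computed alike whose labelled atoms bear about as much charge, signs aside, at the transition state: acetonitrile in the conductor-like model lowers the barrier in 48 of them, leaves it about the same in 35 and raises it in 17; this step is among the 17 with the higher barrier; in SMD acetonitrile raises this step's barrier.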